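The forecaster had the drawn structures, the list of bonds that change, and the method to be used. It had no energy, no length and no bond order. On the reactant side stands `C[C:7](N)([OH:5])[C:2](C)(C)[C:8](=O)O`. C7 carries a methyl group, an amino group and the hydroxyl oxygen O5. Its neighbour C2 carries two methyl groups and the carboxyl carbon C8. The products are the enamine `C[C:7](N)=[C:2](C)C` and carbonic acid, `O=[C:8](O)[OH:5]`. To get there, C8-O5 forms, C2-C8 breaks and C7-O5 breaks, while C7-C2 rises to a double bond. The reacting atoms O5, C7, C2 and C8 make a ring of four atoms at the saddle point.

The forecaster reasoned that a fragmentation through so tight a ring would be costly. It expected the amino group on C7 to ease matters by supporting positive charge on C7 as the oxygen leaves. The two methyl groups on C2 were thought to help the developing alkene end. The forecaster argued that the carboxyl carbon would take up the incoming oxygen readily. The barrier should then come in under that of an unsubstituted case, but the forecaster judged that it would still be high. For the geometry, the forecaster pictured both breaking bonds as stretched yet still partly intact, since the new bond to C8 would already need overlap. It expected C2-C8 to be the longer of the two and thought that C7-O5 would be somewhat shorter thanks to the help from nitrogen. With two bonds partly gone and one partly made, the forecaster concluded that the saddle point would sit midway along the path.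

Now to the optimised structures, starting with the bond that ties the carboxyl group to the skeleton. The starting minimum has C2-C8 at 1.53 Å at the reactant end of the path. At the saddle point the geometry shows C2-C8 at 1.59 Å at the transition state. The forecast of 2.05 Å for C2-C8 came out 0.46 Å too long.

The next bond to look at is the one that holds the hydroxyl group on C7. The calculation starts from C7-O5 at 1.44 Å at the reactant end of the path. The top of the path has C7-O5 at 2.14 Å at the transition state. For this distance, the forecast of 1.95 Å for C7-O5 came out 0.19 Å too short. The new bond is found with C8-O5 at 1.64 Å, on its way to C8-O5 at 1.34 Å at the product end of the path.

Lengths are one way to follow a bond, and bond orders are another. A note on terms: bond orders are Wiberg bond orders in the IAO basis and charges are IAO charges, at B3LYP-D3(BJ)/def2-SVP. For the two breaking bonds, the bond order of C7-O5 at the transition state, 0.22, is smaller than that of C2-C8, 0.82. Put as progress, C7-O5 stands at 76% of its change in bond order at the transition state, and C2-C8 stands at 12% of its change in bond order. For the bond from O5 to the carboxyl carbon, C8-O5 stands at 55% of its change in bond order. The computed structure also carries a synchronicity of 0.62 at the transition state. Over the whole set, the three forming and breaking bonds have made 47% of their change in bond order on average at the transition state. On the place of the saddle point along the path, the blind forecast that the transition state would be central holds: the transition state is central.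

That leaves the energies. By way of convention, what follows is electronic energy at M06-2X/def2-TZVP on geometries from B3LYP-D3(BJ)/def2-SVP in the gas phase wherever nothing else is named, with each barrier counted from the minimum at the reactant end of the path. From one end of the path to the other, the calculation gives a 7.0 kcal/mol reaction energy in electronic energy between the minima at the two ends of the path at M06-2X/def2-TZVP//B3LYP-D3(BJ)/def2-SVP in the gas phase. The climb to the four-atom ring is a barrier in electronic energy above the minimum at the reactant end of the path at M06-2X/def2-TZVP//B3LYP-D3(BJ)/def2-SVP in the gas phase that comes to 44.7 kcal/mol. The blind forecast of 48.0 kcal/mol for the barrier in electronic energy above the minimum at the reactant end of the path at M06-2X/def2-TZVP//B3LYP-D3(BJ)/def2-SVP in the gas phase came out 3.3 kcal/mol too high.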